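I start with what is drawn. The reactant is `C#C[C@@:7](C)(O)[C:9]#[N:6]`. C7 is a carbon with four different neighbours: an ethynyl group, a methyl group, a hydroxyl group and the cyano carbon C9. C9 is triply bonded to N6, and N6 has nothing else on it.

Now the product, `C#C[C@@:7](C)(O)[N+:6]#[C-:9]`. C7 keeps its ethynyl, methyl and hydroxyl groups. What has turned round is the two-atom unit. N6 is now attached to C7 and bears a formal positive charge. C9 is the terminal atom and bears a formal negative charge. The triple bond between C9 and N6 is drawn on both sides.

That fixes the bookkeeping. C7-C9 breaks. C7-N6 forms. One bond each way, all within one molecule. I commit to that and go on.

Next I need an energy, and a convention for it: barriers are counted from the minimum at the reactant end of the path; unless something else is named they are given in electronic energy, in the gas phase, at B3LYP-D3(BJ)/def2-SVP. The saddle point and the minima on both sides were optimised at that level; the other levels are single points on those structures.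

How high is the climb to the saddle point at the geometry's own level? The computed answer is a 53.6 kcal/mol barrier in electronic energy above the minimum at the reactant end of the path at B3LYP-D3(BJ)/def2-SVP in the gas phase. And where does the product end lie? The calculation finds a 15.4 kcal/mol reaction energy in electronic energy between the minima at the two ends of the path at B3LYP-D3(BJ)/def2-SVP in the gas phase.

What does the barrier look like with the dispersion term left out? That single point yields a 54.7 kcal/mol barrier in electronic energy above the minimum at the reactant end of the path at B3LYP/def2-SVP//B3LYP-D3(BJ)/def2-SVP in the gas phase. Put as a shift, at B3LYP-D3(BJ)/def2-SVP, in electronic energy, the D3(BJ) dispersion term lowers the barrier, counted from the minimum at the reactant end of the path, by 1.1 kcal/mol. For the two ends of the path I get a 15.6 kcal/mol reaction energy in electronic energy between the minima at the two ends of the path at B3LYP/def2-SVP//B3LYP-D3(BJ)/def2-SVP in the gas phase.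

One level remains, different in name on both counts. What does it make of the same step? Here the result is a 54.8 kcal/mol barrier in electronic energy above the minimum at the reactant end of the path at M06-2X/def2-TZVP//B3LYP-D3(BJ)/def2-SVP in the gas phase. The ends of the path are separated by a 15.4 kcal/mol reaction energy in electronic energy between the minima at the two ends of the path at M06-2X/def2-TZVP//B3LYP-D3(BJ)/def2-SVP in the gas phase. Against the geometry's own level, in electronic energy in the gas phase, the change from B3LYP-D3(BJ)/def2-SVP to M06-2X/def2-TZVP//B3LYP-D3(BJ)/def2-SVP raises the barrier, counted from the minimum at the reactant end of the path, by 1.2 kcal/mol.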